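Question: how does the ring of `Nc1nnc(N)o1` contract to `NC(=O)N1N=C1N`, where on the path does the transition state lie, and how high is it?

The labelled reaction is `N[c:7]1n[n:2][c:8](N)[o:6]1>>N[C:7]1=N[N:2]1[C:8](N)=[O:6]`. The reactant is a five-membered ring holding one oxygen, two neighbouring nitrogens and two carbons. Each ring carbon, C7 and C8, carries an amino group, and O6 sits between them. N2 is bonded to C8 and to the other ring nitrogen, which in turn is bonded to C7. In the product C7, N2 and that other nitrogen make up a three-membered ring, while C8 hangs on N2 as a carbonyl carbon that keeps its amino group. Two bonds must therefore change as drawn: N2-C7 forms and C7-O6 breaks. The reacting atoms N2, C8, O6 and C7 make a ring of four atoms at the transition state.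

What would one expect from the structures alone? The forecaster reasoned that the reactant owes stability to the delocalisation around its ring, and that the amino groups would add to it. It reasoned that the small ring of the product would give all this up, so a costly climb to a product high in energy was expected. The forecaster concluded that the transition state should therefore look like the product. The forecaster thought that the polarised carbon-oxygen bond would give way at the start, opening the ring while the oxygen becomes a carbonyl oxygen. Only then, it reasoned, would the nitrogen swing in and close the small ring. Opening and closing were expected to be separate events over one saddle point.

Now the path itself, from the reactant end. Two conventions are needed: barriers are counted from the minimum at the reactant end of the path; unless something else is named they are given in electronic energy, in the gas phase, at B3LYP-D3(BJ)/def2-SVP. Further, by bond order is meant the Wiberg bond order in the IAO basis.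

The place to look in the middle of the stretch is C7, with O6 on one side and N2 on the other. The calculation gives that at 51% of the stretch of the path in which the bonds change the electronic energy at B3LYP-D3(BJ)/def2-SVP in the gas phase is 46.5 kcal/mol above the minimum at the reactant end of the path, with N2-C7 at 2.17 Å (bond order 0.17), C7-O6 at 2.13 Å (0.24).

Next, where is the top? The calculation puts the transition state comes at 72% of the stretch of the path in which the bonds change. The height there comes out as a barrier of 59.8 kcal/mol in electronic energy above the minimum at the reactant end of the path at B3LYP-D3(BJ)/def2-SVP in the gas phase. A single-point energy on the same geometry gives a barrier of 59.9 kcal/mol in electronic energy above the minimum at the reactant end of the path at ωB97M-V/def2-TZVP//B3LYP-D3(BJ)/def2-SVP in the gas phase. On the height, the blind forecast of 66.0 kcal/mol for the barrier in electronic energy above the minimum at the reactant end of the path at B3LYP-D3(BJ)/def2-SVP in the gas phase came out 6.2 kcal/mol too high.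

Just beyond the top, the same two contacts of C7 are worth reading again. According to the calculation, at 75% of the stretch of the path in which the bonds change the electronic energy at B3LYP-D3(BJ)/def2-SVP in the gas phase is 59.3 kcal/mol above the minimum at the reactant end of the path, with N2-C7 at 1.83 Å (bond order 0.47), C7-O6 at 2.28 Å (0.09).

Do the two bonds change one after the other? The calculation finds that C7-O6 reaches half of its change at 23% of the stretch of the path in which the bonds change, whereas N2-C7 reaches half of its change at 77% of that stretch. On the sequence: the blind forecast that C7-O6 would change before N2-C7 along the path holds: along the path N2-C7 lags behind C7-O6. On the position of the saddle point: the forecast that the transition state would be late holds: judged by how far the bond changes have come, the transition state is late. On the profile as a whole: the forecast that the path would run in two stages holds: the path runs in two stages through a single transition state, with no minimum between them.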